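`Fc1ccccc1[C:9]#[N+:7][S-:3].CO[CH:4]=[CH2:8]>>CO[C@@H:4]1[S:3][N:7]=[C:9](c2ccccc2F)[CH2:8]1`

`Fc1ccccc1[C:9]#[N+:7][S-:3].C[CH:4]=[CH2:8]>>C[C@H:4]1[S:3][N:7]=[C:9](c2ccccc2F)[CH2:8]1`

The two reactions drawn here belong to one class: read from left to right, each is a 1,3-dipolar cycloaddition of a nitrile sulfide to an alkene.

One group is swapped between the two drawings: the methoxy member has a methoxy group on C4, joined through its oxygen, and the methyl member has a methyl group on that carbon. The rest of the two drawings is the same. C4 is one of the two alkene carbons and gains a new bond in the reaction, and the changed group sits directly on it. The alkene is methyl vinyl ether in the methoxy member and propene in the methyl member. In each, C4 carries one hydrogen and the group, and C8 is the bare methylene end. The other partner is shared: a nitrile sulfide, a chain of C9, N7 and S3, with a positive charge on N7 and a negative charge on S3. C9 carries a benzene ring with fluorine on the ring carbon next to the point of attachment. In both reactions two bonds form, C9-C8 and S3-C4, and no bond breaks outright. C8-C4 drops to a single bond. C9-N7 drops from triple to double. The products are neutral five-membered rings of sulfur, nitrogen and three carbons, with the fluorinated benzene ring on C9 and the methoxy or methyl group on C4.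

Gaps of 1.0 kcal/mol or less are left uncalled; the two barriers have the same kind of zero: the separated molecules; all barriers here are electronic energies in the gas phase; both levels use one set of geometries, optimised at B3LYP-D3(BJ)/def2-SVP.

At B3LYP/def2-SVP one finds a barrier of 11.9 kcal/mol for the methoxy member and of 13.2 kcal/mol for the methyl member, a gap of 1.3 kcal/mol with the methoxy member as the lower.

For the methoxy member the barrier at B3LYP-D3(BJ)/def2-SVP is 4.4 kcal/mol, for the methyl member it is 5.4 kcal/mol; with 1.0 kcal/mol between the two, the barriers are too close to call.

The barriers move by -7.5 kcal/mol for the methoxy member and by -7.8 kcal/mol for the methyl member between B3LYP/def2-SVP and B3LYP-D3(BJ)/def2-SVP; the gap, the methyl member's barrier less the methoxy member's, goes from +1.3 kcal/mol to +1.0 kcal/mol: a move of 0.3 kcal/mol.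

Across 522 counted pairs of 364 reactions in this class, a gap moves by 0.6 kcal/mol in the median where a barrier moves by 9.3 kcal/mol (sizes alone), and by 1.8 kcal/mol or less in eight pairs of ten; counted over the 317 pairs whose gap is called at B3LYP/def2-SVP: the same order at B3LYP-D3(BJ)/def2-SVP in 227, the other order in 8, too close to call in 82; this pair is one of those counted.

Should a further pair of this class come up, what the gap is at B3LYP/def2-SVP serves as the estimate at B3LYP-D3(BJ)/def2-SVP, and eight of ten stay within 1.8 kcal/mol of that; a barrier by itself moves by 9.3 kcal/mol in the median, at least twice as far as a gap (0.6 kcal/mol); what is counted is what the change of level does to a pair's gap, not the error of either level.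

Here the gap moves by 0.3 kcal/mol, which is within the allowance of 1.8 kcal/mol; the order of the two is called at B3LYP/def2-SVP and too close to call at B3LYP-D3(BJ)/def2-SVP.

How often such an estimate holds was counted on some computed cases of the class; for further cases it may hold less often.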